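Start with the groups as drawn in `FC(F)[CH2:3][OH:4].CC(C)C[C:5](C(F)(F)F)=[O:6]>>FC(F)[CH:3]=[O:4].CC(C)C[C@H:5](C(F)(F)F)[OH:6]`. On the left, C3 carries the hydroxyl oxygen O4 with its hydrogen H4, the hydrogen H3 and a difluoromethyl group. C5 is the carbonyl carbon, double-bonded to O6, with a trifluoromethyl group on one side and an isobutyl chain on the other. Two bonds form, H3-C5 and H4-O6, and two break, H3-C3 and O4-H4. C3-O4 rises to a double bond and C5-O6 drops to a single bond.

As drawn, from left to right, this step is an uncatalysed transfer of two hydrogens from an alcohol to a carbonyl group.

The forecaster reasoned that the trifluoromethyl group would make C5 an excellent hydride acceptor. It argued that the difluoromethyl group next to C3 would make the alcohol a poor hydride source. The forecaster expected this activated ketone and deactivated alcohol to set the barrier between them. It judged the move of H3 to be the difficult event and the move of H4 to be the easy one. The forecaster pictured H3 moving from C3 toward C5 first, with charge building on O6. It reasoned that H4 would cross to O6 only once that charge had developed. H3-C3 should therefore change before H4-O6. The path should run in two stages through one saddle point. The transition state should be central.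

Now to the calculation: what follows is electronic energy at B3LYP-D3(BJ)/def2-SVP in the gas phase, with each barrier counted from the complex of the two partners, wherever nothing else is named. For how far each bond has moved, bond orders are Wiberg bond orders in the IAO basis and charges are IAO charges.

Where does the transition state lie? 45% of the stretch of the path in which the bonds change lies before the transition state. Look at H3 and H4 at that spot: once 45% of the stretch of the path in which the bonds change lies behind, the electronic energy at B3LYP-D3(BJ)/def2-SVP in the gas phase has come to 31.0 kcal/mol above the complex of the two partners; H3-C5 measures 1.35 Å (bond order 0.45), H4-O6 measures 1.18 Å (0.45), H3-C3 measures 1.34 Å (0.46), O4-H4 measures 1.20 Å (0.42). On how far the four bonds have gone, the blind forecast that the transition state would be central holds: at the transition state the four forming and breaking bonds stand, on average, at 51% of their change in bond order; under 40% counts as early and over 60% as late, so it is central; the per cent of the stretch measures something else, the place on the way.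

Do the bonds change together or one after the other? Along the path H4-O6 and H3-C5 change together. Now take H3-C3 and H4-O6: H3-C3 reaches half of its change at 44% of the stretch of the path in which the bonds change, and H4-O6 reaches half of its change at 44% of that stretch. The blind forecast that H3-C3 would change before H4-O6 along the path stays open: the calculation does not settle it. The forecast that the path would run in two stages does not hold: the path has a single stage.

How high is the climb to the transition state? The calculation finds a barrier that comes to 37.1 kcal/mol in electronic energy above the complex of the two partners at ωB97M-V/def2-TZVP//B3LYP-D3(BJ)/def2-SVP in the gas phase. The path itself carries a barrier that comes to 31.0 kcal/mol in electronic energy above the complex of the two partners at B3LYP-D3(BJ)/def2-SVP in the gas phase. The blind forecast of 34.0 kcal/mol for the barrier in electronic energy above the complex of the two partners at B3LYP-D3(BJ)/def2-SVP in the gas phase proved 3.0 kcal/mol too high.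

Next, look at H3 and H4 again: once 95% of the stretch of the path in which the bonds change lies behind, the electronic energy at B3LYP-D3(BJ)/def2-SVP in the gas phase has come to 15.5 kcal/mol above the complex of the two partners; H3-C5 measures 1.11 Å (bond order 0.85), H4-O6 measures 0.98 Å (0.77), H3-C3 measures 1.80 Å (0.07), O4-H4 measures 1.70 Å (0.09).

The path goes on beyond the point at 95% of that stretch: the energy there is still 11.7 kcal/mol above the minimum at the product end of the path. The calculation gives a 3.8 kcal/mol reaction energy in electronic energy between the minima at the two ends of the path at B3LYP-D3(BJ)/def2-SVP in the gas phase.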